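Let us start with what the forecaster had in front of it: the structures, the bonds that change, the level and the medium. What it did not have was any number from the calculation. Here is the reaction: `COC(=O)C[C:7]#[N+:6][S-:1].C/[CH:2]=[CH:3]\C=O>>COC(=O)C[C:7]1=[N:6][S:1][C@@H:3](C=O)[C@H:2]1C`.

The step drawn here, read from left to right, is a 1,3-dipolar cycloaddition of a nitrile sulfide to an alkene.

Partner A is `COC(=O)C[C:7]#[N+:6][S-:1]`, which bears S1, N6 and C7, and partner B is `C/[CH:2]=[CH:3]\C=O`, which bears C2 and C3. What can you read off the drawing? In partner A, C7 carries a methylene group that leads on to a methyl ester, and C7 is triply bonded to N6, with S1 at the end of the chain. N6 is drawn with a positive charge and S1 with a negative one. In partner B, C2 carries a methyl group, C3 carries the aldehyde, and the two are joined by a double bond. Two bonds form, C7-C2 and S1-C3. In the product as drawn, C2-C3 drops to a single bond and C7-N6 is a double bond. The product holds a ring of five atoms.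

What would you guess from that alone? The forecaster mistook C7 for the nucleophilic end of the dipole, which in a nitrile sulfide is the sulfur, and reasoned that the aldehyde made C2 the electrophilic site. It expected C7-C2 to be drawn tight by that supposed match. The forecaster argued that S1-C3 should stay the longer contact, since a sulfur-carbon bond was intrinsically longer and the sulfur end less committed. The forecaster reasoned that the methyl group on C2 would resist the approach of C7, and it expected the barrier to feel that resistance. It expected the step to be exothermic, and it reasoned that the transition state should therefore sit early, with long partial bonds.

Now to the calculation, and to the height of the climb. Barriers are counted from the separated molecules; unless something else is named they are given in electronic energy, in the gas phase, at ωB97M-V/def2-TZVP//B3LYP-D3(BJ)/def2-SVP. How much does the method matter here? With the saddle point and the minima on both sides kept as optimised at B3LYP-D3(BJ)/def2-SVP, the barrier in electronic energy above the separated molecules in the gas phase comes to 2.2 kcal/mol at B3LYP-D3(BJ)/def2-SVP, 12.1 kcal/mol at B3LYP/6-31G(d), 4.1 kcal/mol at B3LYP-D3(BJ)/def2-TZVP, 2.0 kcal/mol at PBE0-D3(BJ)/def2-SVP and 6.9 kcal/mol at ωB97M-V/def2-TZVP. The blind forecast of 14.0 kcal/mol for the barrier in electronic energy above the separated molecules at ωB97M-V/def2-TZVP//B3LYP-D3(BJ)/def2-SVP in the gas phase was 7.1 kcal/mol too high.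

Next, look at the saddle point itself. It has a single imaginary frequency of 318i cm-1, and the path runs in one stage. What moves in that mode? Of the stretching of the two forming bonds in the imaginary mode, C7-C2 makes up 79%.

Take the new carbon-carbon bond. The optimised structure shows C7-C2 at 2.20 Å at the transition state, set beside C7-C2 at 1.53 Å at the product end of the path. The blind forecast of 2.25 Å for C7-C2 at the transition state was 0.05 Å too long, which counts as a hit.

And the sulfur end? The same saddle point places S1-C3 at 2.81 Å, and the finished ring has S1-C3 at 1.87 Å at the product end of the path. For this contact, the blind forecast of 2.55 Å for S1-C3 at the transition state was 0.26 Å too short.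

What does it cost the two molecules to reach that geometry? The electronic distortion energy of partner B at B3LYP-D3(BJ)/def2-SVP in the gas phase, 5.2 kcal/mol, is smaller than that of partner A, 13.5 kcal/mol. Set against those costs stands an electronic interaction energy of -16.4 kcal/mol between the two distorted partners at the transition state at B3LYP-D3(BJ)/def2-SVP in the gas phase. Over the whole step, the calculation has a reaction energy of -52.9 kcal/mol in electronic energy between the separate, relaxed molecules of the two sides at ωB97M-V/def2-TZVP//B3LYP-D3(BJ)/def2-SVP in the gas phase.

One question remains for you: how far have the bonds come at the saddle point? By bond order is meant the Wiberg bond order in the IAO basis, by charge the IAO charge, at B3LYP-D3(BJ)/def2-SVP. The two new contacts carry a bond order of 0.30 for C7-C2 at the transition state and a bond order of 0.20 for S1-C3. The two old multiple bonds stand at a bond order of 2.17 for C7-N6 and a bond order of 1.54 for C2-C3. Measured along the way, C7-C2 has covered 31% of the way to its product bond order, and S1-C3 has covered 21% of the way to its product bond order. The two forming bonds have made 26% of their change in bond order on average.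

Where on the path does that put the saddle point? The blind forecast that the transition state would be early holds: the transition state is early.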